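`Brc1ccc([S@:6]([S:9][CH3:2])=[O:5])cc1>>[CH2:2]=[S:9].Brc1ccc([S:6][OH:5])cc1`

`C1CC1[S@:6]([S:9][CH3:2])=[O:5]>>[CH2:2]=[S:9].C1CC1[S:6][OH:5]`

Taken from left to right as drawn, the one reaction is a syn elimination of a thiosulfinate over five centres, giving a thiocarbonyl compound and a sulfenic acid and so is the other.

The same five reacting atoms stand in both reactions: C2, H2, S9, S6 and O5. On the left-hand side, the 4-bromophenyl member and the cyclopropyl member are each one molecule: a methyl carbon, C2, carrying H2, is bound to S9, S9 is bound to S6, and S6 carries O5 as a doubly bound oxygen. On the right-hand side, each member is two molecules. One of them is common to both members: C2 doubly bound to S9, with two hydrogens on the carbon. The other is the sulfenic acid, in which S6 carries O5 through a single bond and O5 carries the former H2. The new bond is H2-O5. Two bonds are gone: H2-C2 and S9-S6. C2-S9 rises to a double bond, and the sulfur-oxygen bond is drawn single where the left-hand side has it double. The one group that is changed is the group on S6: the 4-bromophenyl group in the 4-bromophenyl member, the cyclopropyl group in the cyclopropyl member. On both sides that group is bound through a ring carbon directly to S6, an atom whose bonds change.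

The same structures, optimised at B3LYP-D3(BJ)/def2-SVP, are used for both kinds of energy, and the harmonic frequencies come from that level; right-hand side less left-hand side, taken between the separate, relaxed molecules of the two sides: that is either member's reaction energy; what is compared throughout is the reaction energy at B3LYP-D3(BJ)/def2-SVP in the gas phase; a difference of 1.0 kcal/mol or less is too close to call; above that, the lower reaction energy is the more negative or less positive one; in the free energies the temperature is 298.15 K and each molecule is an ideal gas at 1 atm; one molecule ends as two in both reactions: translation and rotation are gained at the cost of vibration, a gain of entropy that the free energy counts and the electronic energy does not. The reaction energies in electronic energy are 20.7 kcal/mol (the 4-bromophenyl member) and 22.8 kcal/mol (the cyclopropyl member): a difference of 2.1 kcal/mol, and the 4-bromophenyl member lies lower. The 4-bromophenyl member has a reaction energy of 7.0 kcal/mol in free energy, the cyclopropyl member one of 8.8 kcal/mol; the difference comes to 1.8 kcal/mol, and the lower value belongs to the 4-bromophenyl member. Run the cyclopropyl member's reaction forwards and the 4-bromophenyl member's backwards, on paper: the energy of that exchange is the cyclopropyl member's reaction energy less the 4-bromophenyl member's. On going from electronic energy to free energy the reaction energy of the 4-bromophenyl member shifts by -13.7 kcal/mol, the one of the cyclopropyl member by -14.0 kcal/mol; the difference between the two changes by 0.3 kcal/mol, from +2.1 kcal/mol to +1.8 kcal/mol. The count for this class covers 64 pairs built from 51 reactions: 0.3 kcal/mol is the median size of a difference's change, 13.8 kcal/mol that of a reaction energy's shift; in eight pairs out of ten the change is 0.7 kcal/mol or less; a lower member is named in electronic energy in 52 pairs; in free energy that member stays lower in 50, gives way in none, and the call is too close in 2; this pair was itself counted. If a further pair from the class is to be judged, the difference in electronic energy serves as the estimate in free energy, to within 0.7 kcal/mol eight times out of ten; in 50 of the 52 ranked pairs the lower member stays the same; for a single reaction energy the median shift is 13.8 kcal/mol, two times the difference's 0.3 kcal/mol or more; the counts compare one setting with the other and give no verdict on the harmonic treatment. In this pair the difference changes by 0.3 kcal/mol, within the rule's 0.7 kcal/mol; in electronic energy as in free energy, the lower reaction energy belongs to the 4-bromophenyl member.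

How often such an estimate holds was counted on some computed cases of the class; for further cases it may hold less often.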